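Bonds to make, reading off `C[C:3]#[N+:8][CH2-:4].C[C:5](C1CC1)=[CH2:6]>>C[C:3]1=[N:8][CH2:4][C@@:5](C)(C2CC2)[CH2:6]1`: C3-C6 forms and C4-C5 forms, and nothing is drawn as breaking. C6-C5 drops to a single bond, and C3-N8 drops from a triple to a double bond. As drawn, C3 carries a methyl group, N8 carries the positive charge, and C4 is a methylene end with the negative charge. On the other partner, C5 holds a methyl group and a cyclopropyl group, and C6 is the methylene end. The product `CC1=NC[C@@](C)(C2CC2)C1` has a five-membered ring with one nitrogen atom and keeps the cyclopropyl group.

As drawn, from left to right, this step is a 1,3-dipolar cycloaddition of a nitrile ylide to an alkene.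

What I want pinned down for later: when somebody says "the barrier" of this step, which number do they mean? How high does the saddle point stand in each kind of energy, and how far does the answer move with the place where the count starts?

First the convention: barriers are counted from the separated molecules; unless something else is named they are given in electronic energy, in the gas phase, at ωB97M-V/def2-TZVP//B3LYP-D3(BJ)/def2-SVP. On that footing the saddle point has a barrier of 9.2 kcal/mol in electronic energy above the separated molecules at ωB97M-V/def2-TZVP//B3LYP-D3(BJ)/def2-SVP in the gas phase. The same saddle point then carries a barrier of 10.1 kcal/mol in electronic energy with zero-point energy above the separated molecules at ωB97M-V/def2-TZVP//B3LYP-D3(BJ)/def2-SVP in the gas phase. Next I write down a barrier of 9.7 kcal/mol in enthalpy above the separated molecules at ωB97M-V/def2-TZVP//B3LYP-D3(BJ)/def2-SVP in the gas phase.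

The free energy of activation is the difference in Gibbs free energy between the saddle point and the chosen starting state, the quantity that enters the rate constant. For this quantity the calculation reports a barrier of 22.1 kcal/mol in free energy (harmonic, 1 atm) above the separated molecules at ωB97M-V/def2-TZVP//B3LYP-D3(BJ)/def2-SVP in the gas phase. Swapping the treatment of the low modes brings a barrier of 22.7 kcal/mol in free energy (low modes after Grimme, 1 atm) above the separated molecules at ωB97M-V/def2-TZVP//B3LYP-D3(BJ)/def2-SVP in the gas phase. Back with harmonic modes, the other standard state yields a barrier of 20.2 kcal/mol in free energy (harmonic, 1 M) above the separated molecules at ωB97M-V/def2-TZVP//B3LYP-D3(BJ)/def2-SVP in the gas phase. The Grimme treatment at that standard state yields a barrier of 20.8 kcal/mol in free energy (low modes after Grimme, 1 M) above the separated molecules at ωB97M-V/def2-TZVP//B3LYP-D3(BJ)/def2-SVP in the gas phase.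

So far every count began at the separated molecules. The reactant end of the path is a different place, though, a minimum of its own. Where does the count stand from there? That zero gives a barrier of 12.7 kcal/mol in electronic energy above the complex of the two partners at ωB97M-V/def2-TZVP//B3LYP-D3(BJ)/def2-SVP in the gas phase. The free-energy counterpart is a barrier of 16.6 kcal/mol in free energy (harmonic, 1 M) above the complex of the two partners at ωB97M-V/def2-TZVP//B3LYP-D3(BJ)/def2-SVP in the gas phase.

Last, where the step leads. The step has a -64.8 kcal/mol reaction energy in electronic energy between the minima at the two ends of the path at B3LYP-D3(BJ)/def2-SVP in the gas phase. The path shows a -72.9 kcal/mol reaction energy in electronic energy between the minima at the two ends of the path at ωB97M-V/def2-TZVP//B3LYP-D3(BJ)/def2-SVP in the gas phase.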